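Notes to self, reading the drawing. In `CCOC(=O)[C:2]#[CH:6]` the ethyl ester group sits on C2, with its carbonyl carbon bonded directly to that alkyne carbon, and C6, the other end of the triple bond, carries one hydrogen. In `C[S:5][OH:9]` S5 bears a methyl group and O9, and O9 bears H9. The right side is one molecule, `CCOC(=O)[C:2](=[CH2:6])[S@:5](C)=[O:9]`. As drawn, from left to right, this step is a syn addition of a sulfenic acid to an alkyne over five centres, giving the vinyl sulfoxide.

The two molecules on the left give the one on the right, and no atom is lost. Two bonds are new on the product side: C6-H9 and C2-S5. One bond is gone: O9-H9. H9 passes from O9 to C6, which then holds two hydrogens and is a methylene end. C2 carries the ester group and S5, and C6-C2 is drawn double on the product side, against triple on the left. S5 carries three groups in the product: the methyl group, O9 and C2. The sulfur-oxygen bond is drawn single in the acid and double in the product, where O9 has no hydrogen and no other partner. The product's S5 is drawn as a stereocentre with a defined configuration.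

The energies are electronic, in the gas phase; both levels are run on one set of geometries, from B3LYP-D3(BJ)/def2-SVP; a reaction energy is the difference between the separate, relaxed molecules of the two sides. From B3LYP-D3(BJ)/def2-SVP to B3LYP-D3(BJ)/def2-TZVP this step's reaction energy goes from -33.6 kcal/mol to -38.8 kcal/mol, a shift of -5.2 kcal/mol. Over 339 counted steps of this class, the median shift is -6.0 kcal/mol and eight of ten fall between -6.6 kcal/mol and -4.5 kcal/mol; among those counted, this step lies inside that span. On a further step of the class, take 6.0 kcal/mol off its reaction energy at B3LYP-D3(BJ)/def2-SVP to estimate the one at B3LYP-D3(BJ)/def2-TZVP, give or take 1.5 kcal/mol, that span's farthest reach from its median; the margin tells how well the one level can stand in for the other in this class, not how accurate either is. On this step: -33.6 kcal/mol less 6.0 kcal/mol gives -39.6 kcal/mol; at B3LYP-D3(BJ)/def2-TZVP the calculation gives -38.8 kcal/mol, a gap of 0.8 kcal/mol, inside the margin; without the median shift the two values lie 5.2 kcal/mol apart.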